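Student: How does this guanidine-bearing chain split into two molecules, and how high is the hill it has to climb?

Look at the reactant `[H]/[N:8]=[C:9](\N)[NH:4][CH:2](C(C)N)[CH3:7]`. C2 carries three things: the nitrogen N4 of the guanidine group, the methyl carbon C7, and a carbon that bears an amino group and a methyl group. N4 is bonded to C9, the central carbon of the guanidine group, and C9 is doubly bonded to the imine nitrogen N8. H7 is one of the hydrogens on C7. The products are `N[C:9]([NH2:8])=[NH:4]` and `CC(N)[CH:2]=[CH2:7]`. Setting the drawings side by side, N8-H7 forms, C7-H7 breaks and C2-N4 breaks. C2-C7 rises to a double bond, C9-N4 rises to a double bond, and C9-N8 drops to a single bond. The reacting atoms N8, C9, N4, C2, C7 and H7 form a ring of six atoms at the transition state.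

What would one expect from the structures alone? The forecaster reasoned that a nitrogen centre should leave less readily than the oxygen of an ester. It thought that this should push the barrier above that of comparable ester eliminations. The forecaster argued that the basic imine nitrogen and the spreading of charge over three nitrogens should help the hydrogen pick-up. It expected the substituents on C2 to give some support to positive character there. The forecaster pictured C2-N4 as considerably stretched and expected the hydrogen to sit roughly between its two partners. It reasoned that such a stretch would leave the heavy-atom bond with a smaller share of its bond order than the bond from carbon to hydrogen, so C2-N4 should be further along than C7-H7.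

The saddle point and the energies are the RGD1 data set's: electronic energies at B3LYP-D3/TZVP in the gas phase, each side as the set optimised it, each molecule on its own. The set assigned the saddle point to this reaction with a trained classifier and reports no path followed from it at a DFT level. Bond orders (Wiberg, IAO basis) and IAO charges are ours, at B3LYP-D3(BJ)/def2-SVP on the set's geometries.

The optimised saddle point has lengths of 1.30 Å for N8-H7 and 1.38 Å for C7-H7 and 2.02 Å for C2-N4 at the transition state. For the bond to hydrogen, the forecast of 1.32 Å for C7-H7 is 0.06 Å shorter than the calculated value and counts as a hit. The forecast of 2.10 Å for C2-N4 is 0.08 Å longer than the calculated value and counts as a hit. How far has each bond come? In shares of bond order, C7-H7 has made 54% of its change in bond order, and C2-N4 has made 53% of its change in bond order. Concerning these two breaking bonds, the blind forecast that C2-N4 would be further along than C7-H7 at the transition state does not hold: C7-H7 and C2-N4 are about equally far along at the transition state. The new bond can be asked about as well: N8-H7 has made 50% of its change in bond order at the transition state. As to where the whole structure stands between the two sides, the saddle point is central.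

Now the energies. The calculation finds a barrier of 51.7 kcal/mol above the reactant. On that height, the blind forecast of 50.0 kcal/mol for the barrier lies 1.7 kcal/mol under the calculated value and counts as a hit. Comparing the two sides gives a reaction energy of 21.2 kcal/mol. The way back has a 30.4 kcal/mol reverse barrier above the separate products.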